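How close can a forecast made from the structures alone come to the calculated barrier and transition state of this step?

Begin with what the forecaster could see, and what not. It had the two structures, the bonds that change, the level, the medium and the questions to answer. It had no number of the calculation, so it knew no energy, no length at the transition state and no bond order. You can stand where it stood. The whole reaction, written on one line, is `CC/[CH:9]=[CH:7]/[CH2:8][Se@@:2](C)=[O:4]>>CC[C@@H:9]([CH:7]=[CH2:8])[O:4][Se:2]C`.

Let us read that line slowly. On the left, Se2 carries a methyl group, O4 through a bond drawn double, and the carbon chain through C8. C8 is joined to C7, and C7 is joined by a double bond to C9, which bears the ethyl group. On the right, O4 is bonded to both C9 and Se2, and Se2 keeps its methyl group. C9-O4 forms and C8-Se2 breaks in the same step. As drawn, C7-C8 rises to a double bond, while C9-C7 and Se2-O4 each drop to a single bond. The reacting atoms are O4, Se2, C8, C7 and C9, and at the transition state they form a ring of five atoms.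

As drawn, from left to right, this step is a [2,3]-sigmatropic rearrangement of an allylic sulfoxide or selenoxide (the Mislow-Evans type).

Now follow the forecaster's thinking. The forecaster argued that a weak carbon-selenium bond would be traded for a strong carbon-oxygen bond, so the step should give off energy. It reasoned that a cyclic geometry with little charge separation would ask for only a small distortion of the reactant. From this it expected an easy climb. The forecaster reasoned that a step giving off energy should have a transition state resembling the reactant. It expected C8-Se2 to be stretched only in part. It also expected C9-O4 to be still long at that point. The forecaster concluded that the transition state would be early.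

Now we can open the calculation, with one convention to keep in mind: unless something else is named, an energy here is a free energy (harmonic, 1 atm) at ωB97M-V/def2-TZVP on geometries from B3LYP-D3(BJ)/def2-SVP in the gas phase, and a barrier is counted from the reactant at its lowest located minimum. Between the two sides of the reaction, the calculation reports a -14.8 kcal/mol reaction energy in free energy (harmonic, 1 atm) between the separate, relaxed molecules of the two sides at ωB97M-V/def2-TZVP//B3LYP-D3(BJ)/def2-SVP in the gas phase. The path has a single stage. For the climb itself, the computed profile has a barrier in free energy (harmonic, 1 atm) above the reactant at its lowest located minimum at ωB97M-V/def2-TZVP//B3LYP-D3(BJ)/def2-SVP in the gas phase that comes to 15.6 kcal/mol. The blind forecast of 13.0 kcal/mol for the barrier in free energy (harmonic, 1 atm) above the reactant at its lowest located minimum at ωB97M-V/def2-TZVP//B3LYP-D3(BJ)/def2-SVP in the gas phase lies 2.6 kcal/mol under the calculated value.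

Next, take the two bonds one at a time. For the forming bond, the optimised structures have C9-O4 at 1.43 Å at the product end of the path and C9-O4 at 2.14 Å at the transition state. The forecast of 2.10 Å for C9-O4 is 0.04 Å shorter than the calculated value and counts as a hit.

Then comes the breaking bond, with C8-Se2 at 2.04 Å at the reactant end of the path, then C8-Se2 at 2.49 Å at the transition state. The forecast of 2.30 Å for C8-Se2 is 0.19 Å shorter than the calculated value.

Lengths alone leave open how far each bond has come, so we turn to a second measure, and here the bond orders are of Wiberg's kind, in the IAO basis and the charges are IAO charges, at B3LYP-D3(BJ)/def2-SVP. The saddle point carries a bond order of 0.30 for C9-O4 at the transition state and a bond order of 0.42 for C8-Se2. The other bonds of the ring have a bond order of 1.42 for C7-C8, a bond order of 1.49 for C9-C7 and a bond order of 1.17 for Se2-O4.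

Charges can be read for the two heteroatoms of the ring. On selenium the calculation has 1.07 e on Se2 at the reactant end of the path, then 0.76 e on Se2 at the transition state. On oxygen it has -0.87 e on O4 at the reactant end of the path, then -0.74 e on O4 at the transition state.

Finally, put the bond orders on a common scale. C9-O4 has covered 30% of the way to its product bond order, and C8-Se2 has covered 46% of the way to its product bond order. On average the two forming and breaking bonds stand at 38% of their change in bond order. That brings us to the look of the saddle point: the blind forecast that the transition state would be early holds: the transition state is early.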